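`COC(=O)[C:4](C)=[N+:8]=[N-:3].FC(F)(F)[C:2]#[CH:6]`

Start with the bonds, because you can read them straight off the drawing. C4-C2 forms, and N3-C6 forms. Those are the two new bonds, and nothing in the drawing breaks outright. Here is the whole step with its labels: `COC(=O)[C:4](C)=[N+:8]=[N-:3].FC(F)(F)[C:2]#[CH:6]>>COC(=O)[C@:4]1(C)[N:8]=[N:3][CH:6]=[C:2]1C(F)(F)F`.

Who brings what? The first molecule, `COC(=O)[C:4](C)=[N+:8]=[N-:3]`, carries the chain C4, N8, N3; on C4 sit a methyl group and the ester group. The second, `FC(F)(F)[C:2]#[CH:6]`, is an alkyne in which C2 bears the trifluoromethyl group and C6 bears a hydrogen. C4 joins C2, N3 joins C6, so a ring closes. You find it in the product `COC(=O)[C@:4]1(C)[N:8]=[N:3][CH:6]=[C:2]1C(F)(F)F`. At the saddle point the reacting atoms form a ring of five atoms, with the ester's carbonyl group s-trans to the reacting C4-N8 double bond. And the multiple bonds? C4-N8 drops to a single bond, and the triple bond C2-C6 is drawn as a double bond in the product.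

Now the matter of today. The saddle point and the minima on both sides were optimised at B3LYP-D3(BJ)/def2-SVP; every other level you will meet is a single point on those structures. So ask yourself: how high is the barrier at the geometry's own level? What does each of the other levels make of it? How much energy does the ring closure set free at each of them?

You need a convention before any energy, and it is this: barriers are counted from the separated molecules; unless something else is named they are given in electronic energy, in the gas phase, at B3LYP-D3(BJ)/def2-SVP.

What is the height at the starting level? The climb comes out as an 8.8 kcal/mol barrier in electronic energy above the separated molecules at B3LYP-D3(BJ)/def2-SVP in the gas phase. Take the other levels by name, one after another. You get a 12.5 kcal/mol barrier in electronic energy above the separated molecules at M06-2X/6-311+G(d,p)//B3LYP-D3(BJ)/def2-SVP in the gas phase. Keep the name and change the basis set, and you have a 15.4 kcal/mol barrier in electronic energy above the separated molecules at M06-2X/def2-TZVP//B3LYP-D3(BJ)/def2-SVP in the gas phase. Next in the alphabet stands a 12.6 kcal/mol barrier in electronic energy above the separated molecules at PBE0-D3(BJ)/def2-TZVP//B3LYP-D3(BJ)/def2-SVP in the gas phase. Then comes a 14.4 kcal/mol barrier in electronic energy above the separated molecules at ωB97X-D/6-311+G(d,p)//B3LYP-D3(BJ)/def2-SVP in the gas phase. The list of barriers closes with a 12.1 kcal/mol barrier in electronic energy above the separated molecules at ωB97X-D/def2-SVP//B3LYP-D3(BJ)/def2-SVP in the gas phase.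

What about the two sides of the equation? The calculation finds a -52.1 kcal/mol reaction energy in electronic energy between the separate, relaxed molecules of the two sides at B3LYP-D3(BJ)/def2-SVP in the gas phase. In the same order of levels, the next entry is a -52.1 kcal/mol reaction energy in electronic energy between the separate, relaxed molecules of the two sides at M06-2X/6-311+G(d,p)//B3LYP-D3(BJ)/def2-SVP in the gas phase. After it you have a -48.6 kcal/mol reaction energy in electronic energy between the separate, relaxed molecules of the two sides at M06-2X/def2-TZVP//B3LYP-D3(BJ)/def2-SVP in the gas phase. There follows a -54.4 kcal/mol reaction energy in electronic energy between the separate, relaxed molecules of the two sides at PBE0-D3(BJ)/def2-TZVP//B3LYP-D3(BJ)/def2-SVP in the gas phase. The remaining pair is a -53.9 kcal/mol reaction energy in electronic energy between the separate, relaxed molecules of the two sides at ωB97X-D/6-311+G(d,p)//B3LYP-D3(BJ)/def2-SVP in the gas phase and a -58.3 kcal/mol reaction energy in electronic energy between the separate, relaxed molecules of the two sides at ωB97X-D/def2-SVP//B3LYP-D3(BJ)/def2-SVP in the gas phase.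

Now set each barrier against the one you started from. In electronic energy in the gas phase, the change from B3LYP-D3(BJ)/def2-SVP to M06-2X/6-311+G(d,p)//B3LYP-D3(BJ)/def2-SVP raises the barrier, counted from the separated molecules, by 3.8 kcal/mol. In electronic energy in the gas phase, the change from B3LYP-D3(BJ)/def2-SVP to M06-2X/def2-TZVP//B3LYP-D3(BJ)/def2-SVP raises the barrier, counted from the separated molecules, by 6.7 kcal/mol. In electronic energy in the gas phase, the change from B3LYP-D3(BJ)/def2-SVP to PBE0-D3(BJ)/def2-TZVP//B3LYP-D3(BJ)/def2-SVP raises the barrier, counted from the separated molecules, by 3.9 kcal/mol. In electronic energy in the gas phase, the change from B3LYP-D3(BJ)/def2-SVP to ωB97X-D/6-311+G(d,p)//B3LYP-D3(BJ)/def2-SVP raises the barrier, counted from the separated molecules, by 5.6 kcal/mol. In electronic energy in the gas phase, the change from B3LYP-D3(BJ)/def2-SVP to ωB97X-D/def2-SVP//B3LYP-D3(BJ)/def2-SVP raises the barrier, counted from the separated molecules, by 3.3 kcal/mol.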